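`C[Si](C)(C)[C:3](/[CH:2]=[N:6]/C)=[C:4](C)[CH3:9]>>C[Si](C)(C)/[C:3](=[CH:2]/[NH:6]C)[C:4](C)=[CH2:9]`

`C/[N:6]=[CH:2]/[C:3](C1CCC1)=[C:4](C)[CH3:9]>>C[NH:6]/[CH:2]=[C:3](/C1CCC1)[C:4](C)=[CH2:9]`

Taken from left to right as drawn, the one reaction is a [1,5] sigmatropic shift of hydrogen from a methyl group, cis to the imine carbon and facing the lone pair of nitrogen, to the nitrogen of a 1-azadiene, giving a dienamine and so is the other.

Both reactions are built on the same chain of atoms: N6, C2, C3, C4 and C9 in a row, with a methyl group on N6 and a further methyl group on C4 beside C9. On the left-hand side of the trimethylsilyl member and of the cyclobutyl member stands the azadiene: N6 is double-bonded to C2, C3 is double-bonded to C4, and C9 is a methyl carbon that holds H9. On the right-hand side stands the dienamine, with the former H9 on N6 and a methylene end at C9. The right-hand side has the H9-N6 bond, which the left-hand side lacks, and the H9-C9 bond is gone. C9-C4 rises to a double bond, and so does C3-C2. C4-C3 drops to a single bond, and so does C2-N6. The one group that differs stands on C3: a trimethylsilyl group, joined through silicon, in the trimethylsilyl member, and a cyclobutyl group, joined through a ring carbon, in the cyclobutyl member. On both sides of each reaction it is on C3, an atom whose bonds change, next to C2 and C4. N6 and C9 are each two bonds from C3.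

Only the level changes; the reaction energies stay electronic and in the gas phase; which member has the lower, that is the more negative, reaction energy is said only for differences above 1.0 kcal/mol; at neither level is a structure relaxed again: reactants and products stand as optimised at B3LYP-D3(BJ)/def2-SVP; one definition serves both members: right-hand side less left-hand side, taken between the reactant and the product, each at its lowest located minimum.

The trimethylsilyl member's reaction energy at B3LYP-D3(BJ)/def2-SVP amounts to -1.8 kcal/mol, the cyclobutyl member's to 1.5 kcal/mol: the trimethylsilyl member is lower in reaction energy by 3.3 kcal/mol.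

For the reaction energy at B3LYP-D3(BJ)/def2-TZVP the calculation returns -1.5 kcal/mol for the trimethylsilyl member and 1.4 kcal/mol for the cyclobutyl member, so that the trimethylsilyl member lies 2.9 kcal/mol lower.

Subtracting the trimethylsilyl member's reaction energy from the cyclobutyl member's gives the energy of a formal exchange: the cyclobutyl member's reaction forwards, the trimethylsilyl member's backwards.

Putting B3LYP-D3(BJ)/def2-TZVP in place of B3LYP-D3(BJ)/def2-SVP shifts the trimethylsilyl member's reaction energy by +0.3 kcal/mol and the cyclobutyl member's by -0.1 kcal/mol: the difference goes from +3.3 kcal/mol to +2.9 kcal/mol, a change of 0.4 kcal/mol.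

For 57 pairs from 46 reactions of the class, signs aside, the median is 0.3 kcal/mol for a reaction energy's shift and 0.2 kcal/mol for a difference's change, and 0.8 kcal/mol bounds the change in eight pairs out of ten; a lower member can be named at B3LYP-D3(BJ)/def2-SVP in 50 pairs: at B3LYP-D3(BJ)/def2-TZVP the same member is lower in 46, the other in none, and the call is too close in 4; this pair is part of that count.

On a further pair from this class, the difference at B3LYP-D3(BJ)/def2-SVP serves as the estimate at B3LYP-D3(BJ)/def2-TZVP, to within 0.8 kcal/mol eight times out of ten; in 46 of the 50 ranked pairs the lower member stays the same; single reaction energies are shifted more, but less than twice as much: 0.3 kcal/mol against 0.2 kcal/mol in the median; what is measured is the change of level, not the error of either level.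

For this pair the rule is off by 0.4 kcal/mol, a miss within the 0.8 kcal/mol that covers eight pairs in ten; and the trimethylsilyl member keeps the lower reaction energy from B3LYP-D3(BJ)/def2-SVP to B3LYP-D3(BJ)/def2-TZVP.

How often such an estimate holds was counted on some computed cases of the class; for further cases it may hold less often.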